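The question is which bonds change between the labelled atoms in the step `CC[C@:1]1(C)[CH:3]=[CH:5][CH2:6]1>>CC/[C:1](C)=[CH:3]\[CH:5]=[CH2:6]`, and what barrier the calculation gives for it.

In the reactant `CC[C@:1]1(C)[CH:3]=[CH:5][CH2:6]1`, an ethyl group and a methyl group both sit on C1, a ring carbon with four carbon neighbours, and that carbon is the drawn stereocentre. Next to it stand C3, which bears one hydrogen, and C6, a methylene carbon with two hydrogens. C5, joined to C3 by the ring's double bond and to C6 by a single bond, bears one hydrogen. The four ring atoms are C1, C3, C5 and C6, and the ethyl and methyl groups are the only substituents on the ring other than hydrogen.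

The step drawn here, read from left to right, is an electrocyclic ring opening of a cyclobutene.

The ring bond that breaks is C1-C6, the single bond between the carbon with the two alkyl groups and the methylene carbon; it lies across the ring from the double bond C3-C5. No bond forms between atoms that were apart, and no hydrogen changes its carbon. With C1-C6 gone, the ring is open and the chain runs C1, C3, C5, C6. C1-C3 rises to a double bond, C5-C6 rises to a double bond, and C3-C5 drops to a single bond. The product `CC/[C:1](C)=[CH:3]\[CH:5]=[CH2:6]` is an open-chain diene with the same atoms as the reactant: C1 now bears the ethyl and methyl groups at one end of a double bond and is no stereocentre, while C6 is a terminal methylene end.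

Counted from the reactant at its lowest located minimum: electronic energies, gas phase, geometries from B3LYP-D3(BJ)/def2-SVP throughout. +3.2 kcal/mol: by so much this step's barrier moves from B3LYP-D3(BJ)/def2-SVP, 35.4 kcal/mol, to ωB97M-V/def2-TZVP, 38.6 kcal/mol. The 208 steps of its class computed alike show +3.4 kcal/mol in the median for that change, eight of ten between +1.7 kcal/mol and +4.7 kcal/mol: this step lies inside that span. The barrier at B3LYP-D3(BJ)/def2-SVP with the class's median added came within 1.7 kcal/mol of the barrier at ωB97M-V/def2-TZVP in eight of ten or more of these steps: allow for as much on a next step of the class. On this step itself 35.4 kcal/mol with the median added gives 38.8 kcal/mol, 0.2 kcal/mol from the 38.6 kcal/mol at ωB97M-V/def2-TZVP: within that allowance.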